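Which groups sit on the reacting atoms of `C[C:2][O:5]C.COC[SiH3:9]>>COC[SiH2:9][C@@H:2](C)[O:5]C`? In the carbene `C[C:2][O:5]C`, C2 bears a methyl group and a methoxy group, joined through O5. In the hydrosilane `COC[SiH3:9]`, Si9 bears a methoxymethyl group and three hydrogens, and H9 is one of these three.

The step drawn here, read from left to right, is an insertion of a singlet carbene into the Si-H bond of a hydrosilane.

What stands on the product side? One molecule, `COC[SiH2:9][C@@H:2](C)[O:5]C`, a silane in which Si9 links the methoxymethyl group to the carbon C2.

Which bonds are new, and which is gone? C2-Si9 forms, and C2-H9 forms in the same step. Si9-H9 breaks. Both new bonds end at C2, and the bond that is lost is the one between their two partners, Si9 and H9.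

What does this make of C2? As drawn, the carbene carbon has two bonds on the reactant side and four on the product side. Its four partners on the product side are all different, so C2 is a stereocentre there, drawn with one configuration.

A single level serves throughout, B3LYP-D3(BJ)/def2-SVP in the gas phase, for geometries and harmonic frequencies too; for both reaction energies the reactant side's energy is taken off the product side's: a difference between the separate, relaxed molecules of the two sides; throughout this class two molecules become one.

This step's reaction energy: -66.6 kcal/mol in electronic energy, -61.4 kcal/mol with zero-point energy; the correction is +5.2 kcal/mol.

The correction is a change in zero-point energy, the energy that every vibration keeps even at absolute zero: one molecule made from two has more vibrations than the two had together.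

Class aside, over 22,029 computed steps in which two molecules become one, none larger than 28 non-hydrogen atoms, around a median of +4.5 kcal/mol, four in five of the corrections lie from +3.4 kcal/mol to +5.6 kcal/mol; so a step of no known class is estimated by its electronic reaction energy plus 4.5 kcal/mol, with 1.1 kcal/mol as the margin. That count is mostly of cycloadditions, though, and a whole class of any kind can lie outside its margin.

Narrowed to this class (39 counted steps) the median correction is +5.0 kcal/mol and four in five fall between +4.4 kcal/mol and +5.6 kcal/mol; this step's own correction lies inside that range.

With the class known, add 5.0 kcal/mol to a further step's electronic reaction energy to get the one with zero-point energy, with a margin of 0.6 kcal/mol, that range's farthest reach from its median; both margins are on the correction between the two kinds of energy, neither on the level's own error.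

This step by the coarser rule: -62.1 kcal/mol, against -61.4 kcal/mol from the calculation, a gap of 0.7 kcal/mol, inside that rule's margin of 1.1 kcal/mol.

With the class known, -66.6 kcal/mol plus 5.0 kcal/mol comes to -61.6 kcal/mol, which leaves 0.2 kcal/mol to the computed -61.4 kcal/mol, inside the class's margin of 0.6 kcal/mol; of the two the class's rule lands nearer.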